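A: On seeing `C=[C:9]1[C:3](=O)[O:2][C:6]1=O`, the forecaster thought of a ring that would split in one go. The ring as drawn has four atoms: C9, C3, O2 and C6. C6-C9 breaks and C3-O2 breaks, and these two bonds lie across the ring from each other. What leaves is `C=C=C=O` on one side and `O=C=O` on the other.

B: Which of the two bonds did the forecaster expect to stretch further?

A: The forecaster reasoned that the bond from the ring oxygen to the acyl carbon would be the weaker and more polarised one. It reasoned that the lone pairs on the oxygen and the exocyclic methylene group could steady a separation of charge. C3-O2 should therefore be the longer of the two at the saddle point, with C6-C9 expected to be only moderately stretched.

B: And the position of the saddle point on the path?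

A: The forecaster argued that the driving force should push it toward the reactant side, while the need to stretch two bonds at once would hold it back. The guess was a central transition state.

B: How did it come to a barrier?

A: The forecaster thought that two partial cleavages would cost energy. It judged that the making of two cumulated products should ease the way, and it expected such a ring to come apart on gentle heating.

B: Then to the geometry. Where does the carbon-carbon bond start, and where does it stand at the top?

A: The optimised structures show C6-C9 measuring 1.50 Å at the reactant end of the path and C6-C9 measuring 1.64 Å at the transition state. The forecast of 1.75 Å for C6-C9 is 0.11 Å longer than the calculated value and counts as a hit.

B: The carbon-oxygen bond?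

A: Here the calculation finds C3-O2 measuring 1.42 Å at the reactant end of the path and C3-O2 measuring 2.36 Å at the transition state. For this distance, the forecast of 2.00 Å for C3-O2 is 0.36 Å shorter than the calculated value.

B: Lengths are one yardstick. How far have the bonds come in bond order?

A: A word on terms: by bond order is meant the Wiberg bond order in the IAO basis, by charge the IAO charge, at B3LYP-D3(BJ)/def2-SVP. At the saddle point, C3-O2 has made 87% of its change in bond order at the transition state, whereas C6-C9 has made 29% of its change in bond order. The ring of four reacting atoms also has a bond order of 1.28 for C3-C9 and a bond order of 1.48 for C6-O2.

B: What is the mean of the two breaking bonds?

A: The two breaking bonds have made 58% of their change in bond order on average. On the place of the saddle point along the path, the blind forecast that the transition state would be central holds: this is a central transition state.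

B: That leaves the height. Under which convention?

A: For the energies, what follows is electronic energy at ωB97M-V/def2-TZVP on geometries from B3LYP-D3(BJ)/def2-SVP in the gas phase wherever nothing else is named, with each barrier counted from the minimum at the reactant end of the path. The climb out of the ring is a barrier in electronic energy above the minimum at the reactant end of the path at ωB97M-V/def2-TZVP//B3LYP-D3(BJ)/def2-SVP in the gas phase that comes to 34.6 kcal/mol. Against that number, the blind forecast of 27.0 kcal/mol for the barrier in electronic energy above the minimum at the reactant end of the path at ωB97M-V/def2-TZVP//B3LYP-D3(BJ)/def2-SVP in the gas phase lies 7.6 kcal/mol under the calculated value.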